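`Fc1ccc([C:8]#[N+:7][CH2-:9])cc1.C[C:1]#[C:4]c1ccoc1>>C[C:1]1=[C:4](c2ccoc2)[C:8](c2ccc(F)cc2)=[N:7][CH2:9]1`

`Fc1ccc([C:8]#[N+:7][CH2-:9])cc1.C[C:1]#[C:4]c1ccco1>>C[C:1]1=[C:4](c2ccco2)[C:8](c2ccc(F)cc2)=[N:7][CH2:9]1`

Read from left to right, both reactions drawn here are of one class: each is a 1,3-dipolar cycloaddition of a nitrile ylide to an alkyne.

One thing differs between the two drawings: how the furan ring is attached to C4 of the alkyne. In the 3-furyl member, C4 is tied to a ring carbon with another ring carbon between it and the oxygen; in the 2-furyl member, C4 is tied to the ring carbon bonded directly to the oxygen. In both members the furan ring stands directly on C4, an atom that gains a new bond. The alkyne carries a methyl group on C1, at the other end of the triple bond. The nitrile ylide is the same molecule in both members: C8 carries a benzene ring with a fluorine para to C8, C8 is triple-bonded to the positively charged N7, and N7 is bonded to C9, a methylene end with the negative charge. Two bonds form, C8-C4 and C9-C1, both between carbons. As drawn, none breaks. C4-C1 drops to a double bond, and the triple bond of the ylide is drawn as a double bond in the product. Each product is a five-membered ring of C1, C4, C8, N7 and C9, with the methyl group on C1, the furyl group on C4, the fluorophenyl ring on C8, and C9 as a ring methylene.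

One set of geometries, from B3LYP-D3(BJ)/def2-SVP, serves both kinds of energy, and the harmonic frequencies come from there too; the level and the medium stay the same throughout: B3LYP-D3(BJ)/def2-SVP, in the gas phase; which barrier is the lower is said only for gaps over 1.0 kcal/mol; for either member a barrier is the height above the separated molecules; a free energy here means 298.15 K and an ideal gas at 1 atm for every molecule; at the saddle point the two molecules move as one: of two molecules' translation and rotation only one molecule's is left, and the free energy counts that loss where the electronic energy does not.

The 3-furyl member comes to a barrier of 7.2 kcal/mol in electronic energy, the 2-furyl member to one of 5.4 kcal/mol, a gap of 1.8 kcal/mol with the 2-furyl member as the lower.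

For the 3-furyl member the barrier in free energy is 22.1 kcal/mol, for the 2-furyl member it is 19.5 kcal/mol; the gap is 2.6 kcal/mol, and the lower barrier is the 2-furyl member's.

Between electronic energy and free energy the two barriers move by +14.9 kcal/mol (the 3-furyl member) and +14.1 kcal/mol (the 2-furyl member); with its sign, as the 2-furyl member's barrier less the 3-furyl member's, the gap reads -1.8 kcal/mol and then -2.6 kcal/mol: a move of 0.8 kcal/mol.

Across 164 counted pairs of 191 reactions in this class, the sizes of the moves have these medians: 12.4 kcal/mol for a barrier, 0.5 kcal/mol for a gap; for eight of ten gaps the move is 1.1 kcal/mol or less; where the gap is called in electronic energy, in 113 pairs, the order holds in free energy in 100, turns in 1 and is too close to call in 12; this pair is one of those counted.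

When a further pair of the class is taken up, what the gap is in electronic energy serves as the estimate in free energy, and eight of ten stay within 1.1 kcal/mol of that; the barriers themselves move at least twice as far: 12.4 kcal/mol in the median against 0.5 kcal/mol; none of these numbers says how accurate the harmonic treatment is.

For this pair the gap's move is 0.8 kcal/mol: within the 1.1 kcal/mol that covers eight cases of ten; the order of the two holds, with the 2-furyl member the lower in electronic energy as in free energy.

How often such an estimate holds was counted on some computed cases of the class; for further cases it may hold less often.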